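In `Br/[C:7]([CH:5]=[CH2:6])=[CH:9]/[CH:4]=[CH:10]\[CH3:1]>>Br[C:7](=[CH:5]/[CH3:6])/[CH:9]=[CH:4]\[CH:10]=[CH2:1]`, the bond H1-C6 has to form and the bond H1-C1 has to break. H1 starts on the methyl carbon C1 and ends on the methylene carbon C6. The seven carbons C1, C10, C4, C9, C7, C5 and C6 make up an open chain with bromine on C7, and H1 passes from one end of that chain to the other. The double bonds shift along the chain in the same step: C1-C10, C4-C9 and C7-C5 each rise to a double bond, while C10-C4, C9-C7 and C5-C6 each drop to a single bond. The step drawn here, read from left to right, is a [1,7]-sigmatropic hydrogen shift.

How high is the barrier of this step? And what does that one word mean: which kind of energy, counted from which zero, at which level, in which medium? One saddle point can carry several correct numbers, and each answers a differently worded question. Unless something else is named, an energy here is an electronic energy at ωB97M-V/def2-TZVP on geometries from B3LYP-D3(BJ)/def2-SVP in the gas phase, and a barrier is counted from the reactant at its lowest located minimum. On that footing, the calculation gives a 28.7 kcal/mol barrier in electronic energy above the reactant at its lowest located minimum at ωB97M-V/def2-TZVP//B3LYP-D3(BJ)/def2-SVP in the gas phase.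

The kinds of energy come next, starting from this bare electronic energy. Once zero-point energy enters, the step shows a 26.4 kcal/mol barrier in electronic energy with zero-point energy above the reactant at its lowest located minimum at ωB97M-V/def2-TZVP//B3LYP-D3(BJ)/def2-SVP in the gas phase. The enthalpy of activation is the enthalpy of the saddle point minus that of the reactant, with zero-point and thermal energy counted in. That quantity appears here as a 25.3 kcal/mol barrier in enthalpy above the reactant at its lowest located minimum at ωB97M-V/def2-TZVP//B3LYP-D3(BJ)/def2-SVP in the gas phase. Passing to free energy, the step has a 28.1 kcal/mol barrier in free energy (harmonic, 1 atm) above the reactant at its lowest located minimum at ωB97M-V/def2-TZVP//B3LYP-D3(BJ)/def2-SVP in the gas phase. A separate treatment of the low modes brings a 27.8 kcal/mol barrier in free energy (low modes after Grimme, 1 atm) above the reactant at its lowest located minimum at ωB97M-V/def2-TZVP//B3LYP-D3(BJ)/def2-SVP in the gas phase. A change of standard state leads to a 28.1 kcal/mol barrier in free energy (harmonic, 1 M) above the reactant at its lowest located minimum at ωB97M-V/def2-TZVP//B3LYP-D3(BJ)/def2-SVP in the gas phase and to a 27.8 kcal/mol barrier in free energy (low modes after Grimme, 1 M) above the reactant at its lowest located minimum at ωB97M-V/def2-TZVP//B3LYP-D3(BJ)/def2-SVP in the gas phase.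

Now the geometries stay as they are and the method is exchanged. The barrier in electronic energy above the reactant at its lowest located minimum in the gas phase, always with the saddle point and the minima on both sides as optimised at B3LYP-D3(BJ)/def2-SVP, comes to 22.9 kcal/mol at B3LYP-D3(BJ)/def2-SVP, 26.0 kcal/mol at M06-2X/6-31G(d), 21.4 kcal/mol at PBE0-D3(BJ)/def2-SVP and 28.7 kcal/mol at ωB97M-V/def2-TZVP. Taken one at a time, going from B3LYP-D3(BJ)/def2-SVP to M06-2X/6-31G(d)//B3LYP-D3(BJ)/def2-SVP, in electronic energy in the gas phase, raises the barrier, counted from the reactant at its lowest located minimum, by 3.1 kcal/mol, and going from B3LYP-D3(BJ)/def2-SVP to PBE0-D3(BJ)/def2-SVP//B3LYP-D3(BJ)/def2-SVP, in electronic energy in the gas phase, lowers the barrier, counted from the reactant at its lowest located minimum, by 1.5 kcal/mol.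

The medium comes last, treated with two continuum models for each of two solvents. For the first solvent, going from the gas phase to a conductor-like polarizable continuum model of acetonitrile at B3LYP-D3(BJ)/def2-SVP, in electronic energy, moves the barrier, counted from the reactant at its lowest located minimum, by 0.3 kcal/mol, which counts as about the same, and going from the gas phase to the SMD (solvation model based on density) continuum model of acetonitrile at B3LYP-D3(BJ)/def2-SVP, in electronic energy, moves the barrier, counted from the reactant at its lowest located minimum, by 0.0 kcal/mol, which counts as about the same. For the second, going from the gas phase to a conductor-like polarizable continuum model of toluene at B3LYP-D3(BJ)/def2-SVP, in electronic energy, moves the barrier, counted from the reactant at its lowest located minimum, by 0.2 kcal/mol, which counts as about the same, and going from the gas phase to the SMD (solvation model based on density) continuum model of toluene at B3LYP-D3(BJ)/def2-SVP, in electronic energy, moves the barrier, counted from the reactant at its lowest located minimum, by 0.2 kcal/mol, which counts as about the same.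

Where does the step lead? The product has the former H1 on C6 and a new methylene end at C1. The step has a reaction energy of -0.8 kcal/mol in electronic energy between the minima at the two ends of the path at B3LYP-D3(BJ)/def2-SVP in the gas phase. It also has a reaction energy of -0.5 kcal/mol in electronic energy between the minima at the two ends of the path at ωB97M-V/def2-TZVP//B3LYP-D3(BJ)/def2-SVP in the gas phase.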